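Bonds to make and break in `C/[C:3](=C/N)[C:2](C)(N)[C-:1]=[NH2+:5]>>C[C:3](=C/N)/[C:1]([NH2:5])=[C:2](\C)N`: C1-C3 forms and C2-C3 breaks. Keep the labels straight, they are easy to mix up. In the reactant C2 carries four groups: a methyl group, an amino group, C1 and C3. C3 has a methyl group of its own and a double bond to a carbon bearing a second amino group. C1 has the formal negative charge and a double bond to N5, and N5, with its two hydrogens, has the formal positive charge. In the drawn product C3 is bonded to C1, and neither C1 nor N5 bears a formal charge. C1-N5 drops to a single bond and C1-C2 rises to a double bond. C2 keeps its methyl and amino groups, and C3 keeps its methyl group and its own double bond. So C3 moves from C2 to the neighbouring C1, a shift across one bond.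

For these notes, barriers are counted from the minimum at the reactant end of the path; unless something else is named they are given in electronic energy, in the gas phase, at B3LYP-D3(BJ)/def2-SVP. Also, bond orders are Wiberg bond orders in the IAO basis.

Look at C1 and C3, the pair that has to bond, and at C2-C3, the bond that has to go: at 1% of the stretch of the path in which the bonds change the electronic energy at B3LYP-D3(BJ)/def2-SVP in the gas phase is 5.2 kcal/mol above the minimum at the reactant end of the path, with C1-C3 at 2.23 Å (bond order 0.11), C2-C3 at 1.55 Å (0.92).

How high does the path climb on its way across? The calculation finds a barrier of 21.5 kcal/mol in electronic energy above the minimum at the reactant end of the path at B3LYP-D3(BJ)/def2-SVP in the gas phase. Beside it stands a barrier of 23.5 kcal/mol in electronic energy above the minimum at the reactant end of the path at ωB97M-V/def2-TZVP//B3LYP-D3(BJ)/def2-SVP in the gas phase.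

Where does the transition state lie? The transition state lies at 43% of the stretch of the path in which the bonds change, and judged by how far the bond changes have come, the transition state is central. At the transition state C1, C2 and C3 form a ring of three atoms, with C1-N5 outside it.

How many stages does the path have? The path runs in one stage.

Do C1-C3 and C2-C3 change together or one after the other? At the transition state, C2-C3 is less advanced than C1-C3. C1-C3 is half changed at 39% of the stretch of the path in which the bonds change, and C2-C3 is half changed at 49% of that stretch.

How far have C1-C3 and C2-C3 come at the last point worth keeping? At 99% of the stretch of the path in which the bonds change the electronic energy at B3LYP-D3(BJ)/def2-SVP in the gas phase is 8.4 kcal/mol below the minimum at the reactant end of the path, with C1-C3 at 1.51 Å (bond order 0.97), C2-C3 at 2.31 Å (0.04). At 99% of that stretch the path is not yet at its end: the energy there lies 29.0 kcal/mol above the minimum at the product end of the path. The calculation gives a reaction energy in electronic energy between the minima at the two ends of the path at B3LYP-D3(BJ)/def2-SVP in the gas phase that comes to -37.4 kcal/mol.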